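The acetoxymethyl member: `CC(=O)OC[C:1](=[O:2])[CH:9]=[C:8]=[O:10].[CH:5]#[CH:6]>>CC(=O)OC[c:1]1[o:2][cH:5][cH:6][c:8](=[O:10])[cH:9]1`. The methoxymethyl member: `COC[C:1](=[O:2])[CH:9]=[C:8]=[O:10].[CH:5]#[CH:6]>>COC[c:1]1[o:2][cH:5][cH:6][c:8](=[O:10])[cH:9]1`.

Each of the two reactions drawn here, read from left to right, is a [4+2] cycloaddition of an alpha-oxoketene with an alkyne to a 4H-pyran-4-one.

Both reactions share the same alkyne, ethyne, with its carbons C5 and C6, and the same reacting frame in the alpha-oxoketene: C1 carries the ketone oxygen O2 and is joined to C9, and C9 is doubly bonded to the ketene carbon C8, which carries O10. Two bonds form in each reaction: O2-C5 joins the ketone oxygen to one alkyne carbon, and C8-C6 joins the ketene carbon to the other. No bond is drawn as breaking. C1-C9 rises to a double bond, O2-C1 drops to a single bond, C9-C8 drops to a single bond, and C5-C6 passes from a triple to a double bond. The one group that is changed stands on C1: acetoxymethyl in the acetoxymethyl member, methoxymethyl in the methoxymethyl member. Each is joined to C1 through its methylene carbon, and its oxygen bears an acetyl group in the one and a methyl group in the other. C1 forms no new bond, but it is bonded directly to O2, which does. Each product contains a six-membered ring with one ring oxygen. That ring runs O2, C5, C6, C8, C9, C1, with O10 as the carbonyl oxygen on C8 and the changed group on C1.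

The geometries come from the gas phase for both media; at 1.0 kcal/mol or less a gap counts as too close to call; the two barriers have the same kind of zero: the separated molecules; every barrier below is an electronic energy at B3LYP-D3(BJ)/def2-SVP. The acetoxymethyl member comes to a barrier of 15.9 kcal/mol in the gas phase, the methoxymethyl member to one of 16.5 kcal/mol: 0.6 kcal/mol apart, and so too close to call. For the acetoxymethyl member the barrier in a conductor-like polarizable continuum model of acetonitrile is 18.4 kcal/mol, for the methoxymethyl member it is 20.1 kcal/mol; between the two lies a gap of 1.7 kcal/mol, the acetoxymethyl member being the lower. Set against the gas phase, the conductor-like model of acetonitrile moves the acetoxymethyl member's barrier by +2.5 kcal/mol and the methoxymethyl member's by +3.6 kcal/mol: the gap (the methoxymethyl member's barrier less the acetoxymethyl member's) goes from +0.6 kcal/mol to +1.7 kcal/mol and so moves by 1.1 kcal/mol. Taking the counted pairs of the class together, 299 pairs of 216 reactions, the same change of medium moves a barrier by 2.6 kcal/mol in the median and a pair's gap by 0.4 kcal/mol, sizes without sign; eight of ten gaps move by 0.7 kcal/mol or less; where the gap is called in the gas phase, in 196 pairs, the order holds in the conductor-like model of acetonitrile in 170, turns in 2 and is too close to call in 24; the count takes in this pair too. Turning to a further pair of the class, the estimate of the gap in the conductor-like model of acetonitrile is the gap in the gas phase, to within 0.7 kcal/mol in eight cases of ten; the barriers themselves move at least twice as far: 2.6 kcal/mol in the median against 0.4 kcal/mol; these numbers leave aside how near the continuum model comes to the truth. For this pair the gap's move is 1.1 kcal/mol: beyond the 0.7 kcal/mol that covers eight cases of ten; and an order that cannot be called in the gas phase is called in the conductor-like model of acetonitrile: the lower barrier is the acetoxymethyl member's.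

How often such an estimate holds was counted on some computed cases of the class; for further cases it may hold less often.

Outside that comparison, on the same geometries, the more reliable ωB97M-V/def2-TZVP gives gas-phase barriers of 22.5 kcal/mol for the acetoxymethyl member and 23.8 kcal/mol for the methoxymethyl member.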